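Question: which bonds change when these two molecules meet, and what barrier does the step have?

In `C/[N:4]=[N+:3](\C)[N-:5]C(=O)C(F)(F)F`, N4 and N3 each bear a methyl group, and N5 bears a trifluoroacetyl group, attached through its carbonyl carbon, which in turn carries the trifluoromethyl group. The three nitrogens form a chain with N3 in the middle: N4 is doubly bonded to N3, and N3 is singly bonded to N5. N3 has a formal positive charge, N5 has a formal negative charge, and N4 has no formal charge. In `C=CC[CH:6]=[CH2:2]`, a double bond joins C6 to C2; C6 bears one hydrogen and an allyl group, and C2 is a methylene end. The product as drawn is `C=CC[C@H:6]1[N:4](C)[N:3](C)[N:5](C(=O)C(F)(F)F)[CH2:2]1`.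

As drawn, from left to right, this step is a 1,3-dipolar cycloaddition of an azimine to an alkene.

The reacting atoms are the two ends of the nitrogen chain, N4 and N5, and the two carbons C6 and C2. Two bonds form: N4-C6 forms between the methyl-bearing nitrogen and the allyl-bearing carbon, and N5-C2 forms between the acylated nitrogen and the methylene end. N4-N3 drops to a single bond, and C6-C2 drops to a single bond. New in the product is a five-membered ring closed by these two bonds, and no ring atom has a formal charge. N4 now has bonds to N3, C6 and its methyl group, and N5 has bonds to N3, C2 and its acyl group. C6 now bears its hydrogen and allyl group beside N4, and C2 bears two hydrogens beside N5. The transition state in the calculation has the exo shape, with allyl as the reference group.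

The two barriers told here count from the separated molecules; in this class two molecules meet at the saddle point; all at B3LYP-D3(BJ)/def2-SVP, geometries and harmonic frequencies too, as ideal gases at 298.15 K and 1 atm each. To the electronic barrier are added the changes in zero-point energy and thermal enthalpy and the entropy term, which is minus the temperature times the change in entropy. For this step the calculation gives 2.6 kcal/mol in electronic energy and 18.5 kcal/mol in free energy: its correction is +15.9 kcal/mol. The entropy term alone comes to +15.0 kcal/mol: at the saddle point two molecules move as one unit, and free motion has turned into vibration. Over 198 counted steps of the class: a median correction of +15.4 kcal/mol, +14.1 kcal/mol to +16.4 kcal/mol for four in five; this step's correction lies inside that range. To estimate a further step of this class, add 15.4 kcal/mol to its electronic barrier and expect to be within 1.3 kcal/mol, as for at least four in five counted steps. This step's own sum, 18.0 kcal/mol, misses the computed 18.5 kcal/mol by 0.5 kcal/mol: inside the margin. B3LYP-D3(BJ)/def2-SVP puts this step's electronic barrier too low: on the same geometries ωB97M-V/def2-TZVP gives 11.2 kcal/mol.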